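What is drawn in this step, and what does it tell me about a further step of the same class?

Look first at the groups on the reacting atoms in `C[c:6]1[n:5][n:1][cH:11][n:9][n:4]1.C1CC1[C:3]#[CH:7]>>C[C@@:6]12[N:5]=[N:1][C@@H:11]([N:9]=[N:4]1)[C:3](C1CC1)=[CH:7]2`: C6 bears a methyl group, C11 a hydrogen, C3 a cyclopropyl group and C7 a hydrogen.

The step drawn here, read from left to right, is a Diels-Alder reaction of an azine with an alkyne.

The azine, `C[c:6]1[n:5][n:1][cH:11][n:9][n:4]1`, is a six-membered ring of four nitrogens and two carbons, running C6, N5, N1, C11, N9, N4, with each carbon between two nitrogens. Its partner, `[CH:7]#[C:3]C1CC1`, is a terminal alkyne: C7 is the end carbon, and C3 is the inner carbon that carries the three-membered ring.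

The product, `C[C@:6]12[CH:7]=[C:3](C3CC3)[C@H:11]([N:9]=[N:4]1)[N:1]=[N:5]2`, is a single bicyclic molecule. Two new bonds stand on this side, C6-C7 and C11-C3, and the drawing marks no bond as broken. C6-N5, C6-N4, N1-C11 and N9-C11 each drop to a single bond. N5-N1 and N4-N9 each rise to a double bond. C7-C3, a triple bond on the left, is a double bond on the right. C6 and C11 are the bridgeheads, linked by three bridges: N5-N1, N4-N9 and C7-C3.

All energies are electronic energies in the gas phase; the geometries come from B3LYP-D3(BJ)/def2-SVP and stay the same at both levels; each reaction energy is taken between the separate, relaxed molecules of the two sides.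

For this step the calculation gives a reaction energy of -31.6 kcal/mol at B3LYP/def2-SVP and of -40.2 kcal/mol at B3LYP-D3(BJ)/def2-SVP: a shift of -8.6 kcal/mol.

Within the class, over 182 counted steps, the median shift is -8.8 kcal/mol, with eight of ten between -11.0 kcal/mol and -6.9 kcal/mol; this step is among those counted and lies inside that span.

Given a further step of the class, the reaction energy at B3LYP-D3(BJ)/def2-SVP is estimated as the one at B3LYP/def2-SVP less 8.8 kcal/mol, give or take 2.2 kcal/mol, that span's farthest reach from its median; the margin tells how well the one level can stand in for the other in this class, not how accurate either is.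

For this step the rule yields -31.6 kcal/mol less 8.8 kcal/mol, that is -40.4 kcal/mol, against -40.2 kcal/mol at B3LYP-D3(BJ)/def2-SVP, 0.2 kcal/mol away, inside the margin; without the median shift the two values lie 8.6 kcal/mol apart.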